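`CCc1ccc[c:5]([N:3]=[N+:6]=[N-:9])[n:8]1`

Let us start with what is on the board. We have a pyridine ring with an azide group on C5, right next to the ring nitrogen N8. On the other side of N8, the neighbouring carbon carries an ethyl group. The azide chain runs N3, N6, N9, with N3 bonded to C5. Here is the step as drawn: `CCc1ccc[c:5]([N:3]=[N+:6]=[N-:9])[n:8]1>>CCc1ccc[c:5]2[n:3][n:6][n:9][n:8]12`.

The step drawn here, read from left to right, is an azide-tetrazole ring closure.

We draw one new bond, N8-N9, and no bond breaks. The product carries a five-membered ring of four nitrogens and one carbon, fused to the six-membered ring.

What would one guess from these structures alone? The forecaster reasoned that the azide has to bend toward N8 for N9 to reach it. It expected that bending to be the main cost of the climb. The forecaster thought the closed bicycle would be the more stable isomer. It reasoned that the azide unit is high in energy. The forecaster judged that fusion would cost the pyridine ring some of its own stabilization.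

Now we need a convention for the energies: unless something else is named, an energy here is an electronic energy at ωB97M-V/def2-TZVP on geometries from B3LYP-D3(BJ)/def2-SVP in the gas phase and a barrier is counted from the reactant at its lowest located minimum. For the climb to the saddle point, the calculation gives a 19.3 kcal/mol barrier in electronic energy above the reactant at its lowest located minimum at ωB97M-V/def2-TZVP//B3LYP-D3(BJ)/def2-SVP in the gas phase. The blind forecast of 22.0 kcal/mol for the barrier in electronic energy above the reactant at its lowest located minimum at ωB97M-V/def2-TZVP//B3LYP-D3(BJ)/def2-SVP in the gas phase proved 2.7 kcal/mol too high.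

Let us walk through the kinds of energy from there. Zero-point energy comes next, and we write down an 18.8 kcal/mol barrier in electronic energy with zero-point energy above the reactant at its lowest located minimum at ωB97M-V/def2-TZVP//B3LYP-D3(BJ)/def2-SVP in the gas phase. For enthalpy we have an 18.2 kcal/mol barrier in enthalpy above the reactant at its lowest located minimum at ωB97M-V/def2-TZVP//B3LYP-D3(BJ)/def2-SVP in the gas phase.

The free energy of activation is the free energy of the saddle point minus that of the reactant, the quantity a rate constant depends on. The harmonic treatment brings us to a 19.9 kcal/mol barrier in free energy (harmonic, 1 atm) above the reactant at its lowest located minimum at ωB97M-V/def2-TZVP//B3LYP-D3(BJ)/def2-SVP in the gas phase. Changing the standard state gives a 19.9 kcal/mol barrier in free energy (harmonic, 1 M) above the reactant at its lowest located minimum at ωB97M-V/def2-TZVP//B3LYP-D3(BJ)/def2-SVP in the gas phase. Treating the low modes after Grimme, we arrive at a 19.6 kcal/mol barrier in free energy (low modes after Grimme, 1 atm) above the reactant at its lowest located minimum at ωB97M-V/def2-TZVP//B3LYP-D3(BJ)/def2-SVP in the gas phase. The same treatment with the other standard state gives a 19.6 kcal/mol barrier in free energy (low modes after Grimme, 1 M) above the reactant at its lowest located minimum at ωB97M-V/def2-TZVP//B3LYP-D3(BJ)/def2-SVP in the gas phase.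

Where does the count begin? A second starting point remains on the board, and for it we write a 19.3 kcal/mol barrier in electronic energy above the minimum at the reactant end of the path at ωB97M-V/def2-TZVP//B3LYP-D3(BJ)/def2-SVP in the gas phase.

Now, where does the step lead? The step has a reaction energy of -0.6 kcal/mol in electronic energy between the minima at the two ends of the path at B3LYP-D3(BJ)/def2-SVP in the gas phase. It also has a reaction energy of -5.9 kcal/mol in electronic energy between the minima at the two ends of the path at ωB97M-V/def2-TZVP//B3LYP-D3(BJ)/def2-SVP in the gas phase. We can also write a reaction energy of -5.9 kcal/mol in electronic energy between the reactant and the product, each at its lowest located minimum at ωB97M-V/def2-TZVP//B3LYP-D3(BJ)/def2-SVP in the gas phase. The blind forecast of -6.0 kcal/mol for the reaction energy in electronic energy between the reactant and the product, each at its lowest located minimum at ωB97M-V/def2-TZVP//B3LYP-D3(BJ)/def2-SVP in the gas phase proved 0.1 kcal/mol too low, which counts as a hit.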